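In the reaction as drawn, `O=C1CC[C@@]([C@@H]([C@]2(O[C@H]2CC=C(C)C)C)[C@@H]1OC)([CH:8]=[O:6])O.N1(C)[C:1]SC(=C1C)C.CO>>[C@@H]1([C@@]2(C)O[C@H]2CC=C(C)C)[C@@](CCC([C@H]1OC)=O)(O)[C@@H:8]([O-:6])[c:1]1sc(C)c([n+]1C)C.CO`, C8 is an aldehyde carbon bearing O6 and one hydrogen. Its neighbour is a ring carbon that carries a hydroxyl group, and the next ring carbon bears the epoxide. C1 of the trimethylthiazolylidene carries no hydrogen and stands between sulfur and a nitrogen with a methyl group. The methanol appears unchanged on both sides.

As drawn, the step is an addition of an N-heterocyclic carbene to an aldehyde, with methanol beside the oxygen.

Which bonds change? The new bond C8-C1 forms, and C8-O6 falls to a single bond. The product has a negative charge on O6 and a positive charge on the ring nitrogen.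

What should the barrier be? The forecaster was shown the drawings, the changing bonds, the method and the questions, and no number. The forecaster reasoned that the neighbouring hydroxyl group would make C8 more electrophilic than an ordinary aliphatic aldehyde carbon. The forecaster thought that this hydroxyl group and the methanol could stabilise the growing negative charge on O6. The forecaster judged that the substituted carbon next to C8 would hinder the carbene somewhat. The forecaster assumed that charge separation in the gas phase would be costly. The forecaster judged the carbene to be a strong nucleophile but one stabilised by its ring heteroatoms. The forecaster inferred a value for the barrier from these opposing points.

What should the forming bond look like at the saddle point? The forecaster reasoned that the product would lie close in energy to the reactants. It expected C8-C1 at the transition state to be well stretched relative to a normal single bond.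

How far apart are the two carbons in the calculation? The computed saddle point shows C8-C1 measuring 1.98 Å in the transition structure, set against a C8-C1 distance of 1.52 Å at the path's end. The blind guess of 2.05 Å for C8-C1 in the transition state lay 0.07 Å too long.

How far have the two bonds changed at that point? Here the Wiberg bond orders stem from GFN2-xTB. The saddle point carries a C8-C1 bond order of 0.45 at the transition state and a C8-O6 bond order of 1.52.

Now the height of the climb. The source of structures and energies is OrbMol v2 (a neural network potential). The potential was built to copy ωB97M-V with def2-TZVPD. A small network taught on like steps at the potential's target DFT level adjusted the electronic energies and left the geometries unchanged. The scale is gas-phase free energy (Grimme's treatment of low modes, 298 K, 1 atm), from the minimum on the reactant side; at the start of the path the molecules form a single complex. For this step the calculation gives a barrier of 9.3 kcal/mol. The blind guess of 12.0 kcal/mol for the barrier was 2.7 kcal/mol too high. One arrangement and conformer of the partners was followed, and a lower one may exist.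

Where does the step finish? The balance comes out as an energy change of -1.3 kcal/mol between the path's two minima, where the products stay together as one complex. A hydrogen bond that is not drawn joins a hydroxyl hydrogen of the methanol to O6 at all three points. The correction enters the electronic energy only, and the thermal terms are the potential's own.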